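Student: my notes quote several values for the barrier of this one cycloaddition; which of them is the barrier?

All of them belong to one saddle point, so let us start from the structures. The nitrile oxide `CC[C:3]#[N+:6][O-:7]` carries an ethyl group on C3, which is joined to N6, and N6 to the negatively charged O7. The alkene `COC(=O)[C:4](F)=[CH2:5]` bears a fluorine and a methyl ester on C4, while C5 is a plain methylene end. In the product `CC[C:3]1=[N:6][O:7][CH2:5][C@@:4]1(F)C(=O)OC` two bonds are new, C3-C4 forms and O7-C5 forms, and C4-C5 drops to a single bond while C3-N6 drops to a double bond.

The forecaster reasoned that the climb should be the cost of bending the dipole and the alkene, eased by orbital overlap between them. It reasoned that C3 would have to approach a carbon already carrying two groups, so the barrier should lie somewhat above that of a simple terminal alkene. For the reaction energy the forecaster argued that two pi bonds would be traded for two sigma bonds and that the charge separation of the dipole would vanish. It thought that fluorine moving onto a saturated carbon would add some stabilisation, and that the quaternary centre would take some of it back.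

A convention comes before any number: energies are given in electronic energy at ωB97M-V/def2-TZVP//B3LYP-D3(BJ)/def2-SVP in the gas phase, unless something else is named, and a barrier is counted from the separated molecules. The calculation finds a barrier of 12.9 kcal/mol in electronic energy above the separated molecules at ωB97M-V/def2-TZVP//B3LYP-D3(BJ)/def2-SVP in the gas phase. The blind forecast of 12.5 kcal/mol for the barrier in electronic energy above the separated molecules at ωB97M-V/def2-TZVP//B3LYP-D3(BJ)/def2-SVP in the gas phase came out 0.4 kcal/mol too low, which counts as a hit. On the product side, the blind forecast of -47.0 kcal/mol for the reaction energy in electronic energy between the separate, relaxed molecules of the two sides at ωB97M-V/def2-TZVP//B3LYP-D3(BJ)/def2-SVP in the gas phase came out 1.2 kcal/mol too low, which counts as a hit.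

Now change the kind of energy. Zero-point energy is the vibrational energy that a molecule keeps even in its lowest state. With it included, the same saddle point has a barrier of 13.7 kcal/mol in electronic energy with zero-point energy above the separated molecules at ωB97M-V/def2-TZVP//B3LYP-D3(BJ)/def2-SVP in the gas phase. The next kind gives a barrier of 13.1 kcal/mol in enthalpy above the separated molecules at ωB97M-V/def2-TZVP//B3LYP-D3(BJ)/def2-SVP in the gas phase. Then comes a barrier of 26.9 kcal/mol in free energy (harmonic, 1 atm) above the separated molecules at ωB97M-V/def2-TZVP//B3LYP-D3(BJ)/def2-SVP in the gas phase. Treating the low modes differently yields a barrier of 27.4 kcal/mol in free energy (low modes after Grimme, 1 atm) above the separated molecules at ωB97M-V/def2-TZVP//B3LYP-D3(BJ)/def2-SVP in the gas phase. With the other standard state one has a barrier of 25.0 kcal/mol in free energy (harmonic, 1 M) above the separated molecules at ωB97M-V/def2-TZVP//B3LYP-D3(BJ)/def2-SVP in the gas phase.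

Finally the method itself can be changed: keeping the structures of the saddle point and of the minima on both sides as B3LYP-D3(BJ)/def2-SVP gave them, the barrier in electronic energy above the separated molecules in the gas phase is 8.5 kcal/mol at B3LYP-D3(BJ)/def2-SVP, 8.8 kcal/mol at PBE0-D3(BJ)/def2-SVP, 11.4 kcal/mol at PBE0-D3(BJ)/def2-TZVP, 15.7 kcal/mol at ωB97X-D/def2-TZVP and 12.9 kcal/mol at ωB97M-V/def2-TZVP. Against the level of the geometry, going from B3LYP-D3(BJ)/def2-SVP to PBE0-D3(BJ)/def2-SVP//B3LYP-D3(BJ)/def2-SVP, in electronic energy in the gas phase, moves the barrier, counted from the separated molecules, by 0.3 kcal/mol, which counts as about the same. With the other basis, going from B3LYP-D3(BJ)/def2-SVP to PBE0-D3(BJ)/def2-TZVP//B3LYP-D3(BJ)/def2-SVP, in electronic energy in the gas phase, raises the barrier, counted from the separated molecules, by 2.9 kcal/mol. And going from B3LYP-D3(BJ)/def2-SVP to ωB97X-D/def2-TZVP//B3LYP-D3(BJ)/def2-SVP, in electronic energy in the gas phase, raises the barrier, counted from the separated molecules, by 7.3 kcal/mol.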